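`C[C:6]1=[C:3](C)[C:7](=O)[C:2](C)(C)O1`

Four atoms carry the whole change in this step, and at the saddle point C2, C6, C3 and C7 form a ring of four atoms. The reactant `C[C:6]1=[C:3](C)[C:7](=O)[C:2](C)(C)O1` is a five-membered ring holding one oxygen. In it C2 bears two methyl groups and is bonded to the ring oxygen and to the carbonyl carbon C7. C7 is joined to C3, and C3 is joined by a double bond to C6, which is also bonded to the ring oxygen. In the product `C[C:6]1([C:3](C)=[C:7]=O)O[C:2]1(C)C`, C2, C6 and the oxygen make up a three-membered ring, and the chain from C3 through C7 to the carbonyl oxygen hangs from C6. Reading one drawing against the other, C2-C7 breaks and C2-C6 forms. C7-C3 rises to a double bond, and C6-C3 drops to a single bond. In effect C2 moves from one end of the C7, C3, C6 chain to the other, while its bond to oxygen stays in place.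

The drawings give the bonds and say nothing about energy. How high does this saddle point lie above the reactant? How far does that number depend on the level at which it is evaluated? The convention comes before any value: unless something else is named, an energy here is an electronic energy at B3LYP-D3(BJ)/def2-SVP in the gas phase, and a barrier is counted from the minimum at the reactant end of the path. The saddle point and the minima on both sides were optimised at B3LYP-D3(BJ)/def2-SVP, and the other levels enter as single points on those structures.

For the geometry's own level, the calculation returns a barrier of 87.0 kcal/mol in electronic energy above the minimum at the reactant end of the path at B3LYP-D3(BJ)/def2-SVP in the gas phase. On the product side it finds a reaction energy in electronic energy between the minima at the two ends of the path at B3LYP-D3(BJ)/def2-SVP in the gas phase that comes to 44.4 kcal/mol.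

The nearest relative by name leaves out the dispersion correction, and there the climb comes out as a barrier of 87.1 kcal/mol in electronic energy above the minimum at the reactant end of the path at B3LYP/def2-SVP//B3LYP-D3(BJ)/def2-SVP in the gas phase. What the correction contributes can be said directly: at B3LYP-D3(BJ)/def2-SVP, in electronic energy, the D3(BJ) dispersion term moves the barrier, counted from the minimum at the reactant end of the path, by 0.1 kcal/mol, which counts as about the same. The same single points yield a reaction energy in electronic energy between the minima at the two ends of the path at B3LYP/def2-SVP//B3LYP-D3(BJ)/def2-SVP in the gas phase that comes to 44.4 kcal/mol.

The remaining level differs from the geometry's own in both parts of its name. For the energy between the two ends of the path it gives a reaction energy in electronic energy between the minima at the two ends of the path at M06-2X/def2-TZVP//B3LYP-D3(BJ)/def2-SVP in the gas phase that comes to 39.6 kcal/mol. The corresponding height of the saddle point is a barrier of 86.2 kcal/mol in electronic energy above the minimum at the reactant end of the path at M06-2X/def2-TZVP//B3LYP-D3(BJ)/def2-SVP in the gas phase. Set against the starting level, in electronic energy in the gas phase, the change from B3LYP-D3(BJ)/def2-SVP to M06-2X/def2-TZVP//B3LYP-D3(BJ)/def2-SVP moves the barrier, counted from the minimum at the reactant end of the path, by 0.8 kcal/mol, which counts as about the same.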